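`CS[C:6]1=[CH:4][C@@:10]2(F)[C:1](=O)[O:11][C@@H:5]1[CH:2]=[CH:8]2>>O=[C:1]=[O:11].CS[c:6]1[cH:5][cH:2][cH:8][c:10](F)[cH:4]1`

`O=[C:1]1[O:11][C@@H:5]2[CH:2]=[CH:8][C@@:10]1(F)[CH:4]=[CH:6]2>>O=[C:1]=[O:11].F[c:10]1[cH:8][cH:2][cH:5][cH:6][cH:4]1`

As drawn, from left to right, either reaction is a retro-Diels-Alder loss of carbon dioxide from the bicyclic adduct of a 2-pyrone and an alkyne.

The methylthio member and the hydrogen member share one bicyclic skeleton. Its two bridgeheads are C10, which bears fluorine, and C5, which bears hydrogen. Three bridges of two atoms each link them: the alkene of C4 and C6, the alkene of C2 and C8, and the lactone unit of C1 and O11, in which the carbonyl carbon C1 is bonded to C10 and O11 is bonded to C5. In each member two bonds break, C10-C1 and C5-O11, and no bond forms. The bridge of C1 and O11 leaves as carbon dioxide, in which O11-C1 rises to a double bond. The remaining six carbons, C10, C4, C6, C5, C2 and C8, make up a benzene ring. The one group that is changed sits on C6: a methylthio group in the methylthio member, a hydrogen atom in the hydrogen member. C6 is the end of neither breaking bond. It is bonded directly to C5, an end of C5-O11, and stands two bonds from C10 through C4. The ring product of the methylthio member carries fluorine on C10 and the methylthio group on C6, with C4 between them; that of the hydrogen member is fluorobenzene.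

A gap is called only where it is larger than 1.0 kcal/mol; the geometries come from the gas phase for both media; the numbers compared are electronic energies at B3LYP-D3(BJ)/def2-SVP; for either member a barrier is the height above the reactant at its lowest located minimum.

In the gas phase, the methylthio member has a barrier of 15.7 kcal/mol and the hydrogen member one of 13.1 kcal/mol: the hydrogen member has the lower barrier, by 2.6 kcal/mol.

The methylthio member's barrier stands at 15.1 kcal/mol and the hydrogen member's at 12.6 kcal/mol in a conductor-like polarizable continuum model of toluene: the two lie 2.5 kcal/mol apart, and the hydrogen member has the lower barrier.

From the gas phase to the conductor-like model of toluene the methylthio member's barrier moves by -0.6 kcal/mol and the hydrogen member's by -0.5 kcal/mol: the gap (the hydrogen member's barrier less the methylthio member's) goes from -2.6 kcal/mol to -2.5 kcal/mol and so moves by 0.1 kcal/mol.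

Across 329 counted pairs of 247 reactions in this class, by size, the median move is 0.5 kcal/mol for a barrier and 0.2 kcal/mol for a gap, and eight gaps of ten move by 0.4 kcal/mol or less; taken over the 129 pairs whose gap is called in the gas phase: the same order in the conductor-like model of toluene in 115, the other order in none, too close to call in 14; this pair is one of those counted.

As for a further pair of this class, what the gap is in the gas phase serves as the estimate in the conductor-like model of toluene, and eight of ten stay within 0.4 kcal/mol of that; against a gap's 0.2 kcal/mol, a barrier's own median move is 0.5 kcal/mol: twice as much or more; these numbers leave aside how near the continuum model comes to the truth.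

Here the gap moves by 0.1 kcal/mol, which is within the allowance of 0.4 kcal/mol; the hydrogen member has the lower barrier in the gas phase and in the conductor-like model of toluene alike: the order holds.

How often such an estimate holds was counted on some computed cases of the class; for further cases it may hold less often.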